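`CO[C:5](=[CH2:1])[O:7][CH2:2][C:8](c1ccc(Br)cc1)=[CH2:4]>>CO[C:5]([CH2:1][CH2:4][C:8](c1ccc(Br)cc1)=[CH2:2])=[O:7]`

`CO[C:5](=[CH2:1])[O:7][CH2:2][C:8](C(=O)N(C)C)=[CH2:4]>>CO[C:5]([CH2:1][CH2:4][C:8](C(=O)N(C)C)=[CH2:2])=[O:7]`

The pair shown is made of two reactions of a single class: from left to right as drawn, a Claisen-type [3,3]-sigmatropic rearrangement of an allyl vinyl or allyl aryl ether, sulfide or amine each time.

The single change between the two reactions is the group on C8: a 4-bromophenyl group in the 4-bromophenyl member and a dimethylcarbamoyl group in the dimethylcarbamoyl member, the latter bonded to C8 through its carbonyl carbon. The left-hand side of each reaction is one molecule whose reacting atoms lie in an open chain. There, C5 bears a methoxy group, is double-bonded to the methylene carbon C1 and is single-bonded to O7. O7 is bonded to the methylene carbon C2, C2 is bonded to C8, and C8 is double-bonded to the methylene carbon C4. The right-hand side of each reaction is again one molecule, a methyl ester. The same bond changes apply to both members. The new bond C1-C4 forms, and it places a chain of two carbons between C5 and C8. The bond O7-C2 breaks, and O7 remains bonded to C5 alone. Between the two sides, C5-O7 rises to a double bond and C2-C8 rises to a double bond, making C2 a methylene end on C8. C1-C5 drops to a single bond, and C8-C4 drops to a single bond. The varied group stands on C8 on both sides, directly on an atom whose bonds change. C8 is bonded to C4, one end of the new bond, and to C2, one end of the lost bond.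

Only the medium changes; the reaction energies stay electronic and at B3LYP-D3(BJ)/def2-SVP; reaction energies are ranked with their signs, the more negative being the lower, and not ranked at 1.0 kcal/mol or less apart; in the solvent model no structure is relaxed again: reactants and products stand as optimised in the gas phase; both reaction energies are defined alike: the difference between the reactant and the product, each at its lowest located minimum, with the left-hand side subtracted. The 4-bromophenyl member has a reaction energy of -36.3 kcal/mol in the gas phase, the dimethylcarbamoyl member one of -38.2 kcal/mol: the dimethylcarbamoyl member is lower in reaction energy by 1.9 kcal/mol. In a conductor-like polarizable continuum model of toluene the reaction energy of the 4-bromophenyl member is -36.8 kcal/mol and that of the dimethylcarbamoyl member -38.1 kcal/mol; the difference comes to 1.3 kcal/mol, and the lower value belongs to the dimethylcarbamoyl member. The difference, the dimethylcarbamoyl member's reaction energy less the 4-bromophenyl member's, is itself a reaction energy: that of a formal exchange, the dimethylcarbamoyl member's reaction run forwards and the 4-bromophenyl member's run backwards. The step from the gas phase to the conductor-like model of toluene changes the reaction energy of the 4-bromophenyl member by -0.5 kcal/mol and that of the dimethylcarbamoyl member by +0.1 kcal/mol; the difference between the two changes by 0.6 kcal/mol, from -1.9 kcal/mol to -1.3 kcal/mol. In this class, where 1,477 pairs of 1,515 reactions are counted, a pair's difference changes by a median of 0.3 kcal/mol, against 0.6 kcal/mol for a reaction energy alone, both as sizes; in eight pairs out of ten the change is 0.6 kcal/mol or less; of 1,083 pairs with a lower member in the gas phase, that member is still the lower in the conductor-like model of toluene in 1,015, the other one in none, and the call is too close in 68; that count includes this pair. Given a further pair from this class, estimate the difference in the conductor-like model of toluene by the one in the gas phase; eight times out of ten the two lie within 0.6 kcal/mol; the ranking is kept in 1,015 of 1,083 ranked pairs; for a single reaction energy the median shift is 0.6 kcal/mol, two times the difference's 0.3 kcal/mol or more; what is measured is the change of medium, not the error of the continuum model. The rule, applied to this pair, misses by 0.6 kcal/mol, within the 0.6 kcal/mol allowed; in the gas phase as in the conductor-like model of toluene, the lower reaction energy belongs to the dimethylcarbamoyl member.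

How often such an estimate holds was counted on some computed cases of the class; for further cases it may hold less often.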